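A forecaster working on this case could see the drawn structures, the bonds that change, the level, the medium and the question asked. It could see no length, bond order, charge or energy from the calculation. The reaction as drawn is `Brc1ccc([C:1]([CH:9]=[C:4]=[O:2])=[O:5])cc1.C1C[C:8](=[O:7])C1>>Brc1ccc([C:1]2=[CH:9][C:4](=[O:2])[O:7][C:8]3(CCC3)[O:5]2)cc1`. As drawn, from left to right, this step is a [4+2] cycloaddition of an alpha-oxoketene with a carbonyl compound to a 1,3-dioxin-4-one. Partner A is `[O:2]=[C:4]=[CH:9][C:1](=[O:5])c1ccc(Br)cc1`, which bears C1, O2, C4, O5 and C9, and partner B is `[O:7]=[C:8]1CCC1`, which bears O7 and C8.

The drawing alone settles a good deal. In partner A, C1 carries the bromoaryl ring and the acyl oxygen O5, C9 joins C1 to C4, and C4 bears O2. Partner B is a ketone whose carbonyl stands in a four-membered ring. The product holds a six-membered ring, joined at a spiro centre to that four-membered ring. Two bonds form, O5-C8 and C4-O7. In the same step C1-C9 rises to a double bond, while O5-C1, C9-C4 and C8-O7 each drop to a single bond.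

The drawing leaves open how the atoms get there. The forecaster reasoned that the ring would close in one concerted but unequal motion. It thought the central ketene carbon C4 strongly electrophilic, drained further by the conjugated aryl ketone. It expected O7 to be a lone-pair-rich nucleophile toward that carbon. C4-O7 should therefore be a short partial bond at the transition state. The forecaster assumed that C8 would become electrophilic mainly once O7 had begun to donate into C4. O5 was thought to be a weak nucleophile, and O5-C8 was expected to remain a long partial bond. The forecaster reasoned that the aryl ketone on C1 would stabilise the negative character developing on O5. It pictured C8 pyramidalizing toward a spiro centre, and it thought that this motion would lower the cost of the second bond. The forecaster concluded that these aids should hold down the cost of making two bonds at once. The forecaster judged that the transition state would be central between reactants and product.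

The calculation can now be taken item by item, beginning with the geometry of the saddle point. This structure has a single imaginary frequency of 144i cm-1. In the motion across it, of the stretching of the two forming bonds in the imaginary mode, O5-C8 makes up 44%. The partial bond to the ketene carbon appears as C4-O7 at 1.92 Å at the transition state, and the forecast of 1.80 Å for C4-O7 came out 0.12 Å too short, which counts as a hit. The partial bond to the ketone carbon appears as O5-C8 at 2.25 Å. The forecast of 2.20 Å for O5-C8 came out 0.05 Å too short, which counts as a hit. For comparison, the closed ring has C4-O7 at 1.38 Å at the product end of the path and O5-C8 at 1.43 Å.

Lengths give one measure of how far the atoms have travelled, and bond orders give another. Charges are IAO charges and bond orders are Wiberg bond orders in the IAO basis, at B3LYP-D3(BJ)/def2-SVP. The forming bonds carry a bond order of 0.13 for O5-C8 at the transition state and a bond order of 0.32 for C4-O7. Within the chain of partner A, the saddle point shows a bond order of 1.21 for C1-C9, a bond order of 1.59 for O5-C1 and a bond order of 1.43 for C9-C4. The two carbonyl-type bonds stand at a bond order of 1.66 for C8-O7 and a bond order of 2.00 for O2-C4. Measured against the full path, O5-C8 has made 14% of its change in bond order, and C4-O7 has made 32% of its change in bond order. The two forming bonds have made 23% of their change in bond order on average. As to the overall look of the saddle point, the blind forecast that the transition state would be central does not hold: this is an early transition state.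

The electronic side of the encounter comes next. The frontier orbitals that face each other are the HOMO of partner B at -6.8 eV at B3LYP-D3(BJ)/def2-SVP and the LUMO of partner A at -2.1 eV at B3LYP-D3(BJ)/def2-SVP. The gap from the HOMO of partner B to the LUMO of partner A at B3LYP-D3(BJ)/def2-SVP, 4.7 eV, is smaller than the gap from the HOMO of partner A to the LUMO of partner B at B3LYP-D3(BJ)/def2-SVP, 6.3 eV. On the flow of charge between the molecules, partner B has given up 0.16 e of charge at the transition state, and partner A has taken up 0.16 e of charge at the transition state. The atom O7 carries -0.40 e on O7 at the reactant end of the path, and then -0.35 e on O7 at the transition state. The atom C4 carries 0.52 e on C4 at the reactant end of the path, and then 0.48 e on C4 at the transition state.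

Energies remain. What follows is electronic energy at ωB97X-D/def2-TZVP on geometries from B3LYP-D3(BJ)/def2-SVP in the gas phase wherever nothing else is named, with each barrier counted from the separated molecules. Between the two ends of the step stands a reaction energy of -26.4 kcal/mol in electronic energy between the separate, relaxed molecules of the two sides at ωB97X-D/def2-TZVP//B3LYP-D3(BJ)/def2-SVP in the gas phase. The climb to the saddle point comes out as a 5.0 kcal/mol barrier in electronic energy above the separated molecules at ωB97X-D/def2-TZVP//B3LYP-D3(BJ)/def2-SVP in the gas phase. The blind forecast of 16.0 kcal/mol for the barrier in electronic energy above the separated molecules at ωB97X-D/def2-TZVP//B3LYP-D3(BJ)/def2-SVP in the gas phase came out 11.0 kcal/mol too high.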